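`COc1cccc([C:2]2=[CH:1][C:9](=O)[C@@H:3]2C)c1`

The bond C9-C3 has to break in the step `COc1cccc([C:2]2=[CH:1][C:9](=O)[C@@H:3]2C)c1>>COc1cccc(/[C:2]([CH:1]=[C:9]=O)=[CH:3]/C)c1`, and no bond forms. The reactant holds a four-membered carbon ring. Its atoms are C1, C2, C3 and C9, in that order around the ring: C1 bears one hydrogen and is doubly bonded to C2, C2 carries the aryl ring with its methoxy group, C3 carries the methyl group and one hydrogen, and C9 is the carbonyl carbon. C9-C3 is the ring bond between the carbonyl carbon and the methyl-bearing carbon. In the product the ring is gone, and a chain runs from the methyl group through C3, C2 and C1 to C9. C1-C2 drops to a single bond, and C2-C3 and C9-C1 each rise to a double bond. The aryl ring stays on C2, the methyl group on C3 and the oxygen on C9, and C1 and C3 each keep their one hydrogen. C3 is a stereocentre in the reactant and is none in the product.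

The step drawn here, read from left to right, is an electrocyclic ring opening of a cyclobutenone to a vinylketene. The energies and the course of the path come from the calculation. Unless something else is named, an energy here is an electronic energy at B3LYP-D3(BJ)/def2-SVP in the gas phase, and a barrier is counted from the minimum at the reactant end of the path. The bond to follow is C9-C3, the one that breaks. Bond orders are Wiberg bond orders in the IAO basis. The path runs in one stage.

C9 and C3 are the atoms to look at: 6% into the stretch of the path in which the bonds change, the electronic energy at B3LYP-D3(BJ)/def2-SVP in the gas phase stands at 12.1 kcal/mol above the minimum at the reactant end of the path; C9-C3 is 1.69 Å long (bond order 0.83). Where along the stretch does the change in C9-C3 reach its midpoint? C9-C3 reaches half of its change at 47% of the stretch of the path in which the bonds change. Where does the transition state lie? The transition state is reached at 54% of that stretch. C9 and C3 again give the measure there: 54% into the stretch of the path in which the bonds change, the electronic energy at B3LYP-D3(BJ)/def2-SVP in the gas phase stands at 28.7 kcal/mol above the minimum at the reactant end of the path; C9-C3 is 2.12 Å long (bond order 0.41). From the point at 54% of that stretch the energy has 27.3 kcal/mol yet to fall to the minimum at the product end of the path. The calculation gives a 1.4 kcal/mol reaction energy at B3LYP-D3(BJ)/def2-SVP in the gas phase, in electronic energy, between the minima at the two ends of the path.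

How high is the barrier on this path? The climb comes out as a 28.7 kcal/mol barrier at B3LYP-D3(BJ)/def2-SVP in the gas phase, in electronic energy, above the minimum at the reactant end of the path. Beside it stands a 31.6 kcal/mol barrier at ωB97M-V/def2-TZVP//B3LYP-D3(BJ)/def2-SVP in the gas phase, in electronic energy, above the minimum at the reactant end of the path. How far has the bond change come at the transition state? Judged by how far the bond change has come at the transition state, 59% (under 40% early, over 60% late), the transition state is central; the per cent of the stretch says where it lies on the way, which is another measure.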